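The starting molecule `Cc1nn[nH]c1C` is a five-membered ring of three nitrogens and two carbons. With labels it is `C[c:2]1[n:5][n:8][nH:6][c:7]1C`. Each ring carbon, C2 and C7, carries a methyl group. N6 carries the one hydrogen on nitrogen and is bonded to C7 on one side and to N8 on the other. N5 stands between N8 and C2.

What has to happen to reach `[H]/[N:6]=[C:7](\C)[C:2](C)=[N+:5]=[N-:8]`? The product is an open chain, so the ring must be opened. N6-N8 breaks, and no new bond is drawn in its place. N6 keeps its hydrogen and ends as the nitrogen of an imine at C7. N5 and N8 stay attached to C2 as a diazo group, drawn with a positive formal charge on N5 and a negative one on N8. The two methyl groups remain where they were.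

On which structures do the energies rest? The saddle point of this ring opening and the minima on both sides of it were optimised once, and the other levels were evaluated as single points on those structures. For everything that comes next, the level is B3LYP-D3(BJ)/def2-SVP in the gas phase and the energies are given in electronic energy, unless something else is named; a barrier is counted from the minimum at the reactant end of the path.

How high is the saddle point above the ring, and what does each level make of it? According to the calculations, the barrier in electronic energy above the minimum at the reactant end of the path in the gas phase, always with the saddle point and the minima on both sides as optimised at B3LYP-D3(BJ)/def2-SVP, comes to 30.2 kcal/mol at B3LYP-D3(BJ)/def2-SVP, 30.8 kcal/mol at B3LYP/def2-SVP and 35.5 kcal/mol at M06-2X/def2-TZVP.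

Where does the open chain lie relative to the ring? The geometry's own level yields a reaction energy of 22.9 kcal/mol in electronic energy between the minima at the two ends of the path at B3LYP-D3(BJ)/def2-SVP in the gas phase. The single point with the dispersion term left out has a reaction energy of 23.2 kcal/mol in electronic energy between the minima at the two ends of the path at B3LYP/def2-SVP//B3LYP-D3(BJ)/def2-SVP in the gas phase. The remaining level returns a reaction energy of 23.9 kcal/mol in electronic energy between the minima at the two ends of the path at M06-2X/def2-TZVP//B3LYP-D3(BJ)/def2-SVP in the gas phase.

What does the dispersion term do to the height of the saddle point? Here at B3LYP-D3(BJ)/def2-SVP, in electronic energy, the D3(BJ) dispersion term moves the barrier, counted from the minimum at the reactant end of the path, by 0.6 kcal/mol, which counts as about the same.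

And what is the shift for the remaining level? In this case going from B3LYP-D3(BJ)/def2-SVP to M06-2X/def2-TZVP//B3LYP-D3(BJ)/def2-SVP, in electronic energy in the gas phase, raises the barrier, counted from the minimum at the reactant end of the path, by 5.3 kcal/mol.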